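Look at the groups beside the reacting atoms in the drawing: a trimethylsilyl group on the diazo carbon, a methyl group on one alkene carbon and an aldehyde group on the other. The reaction as drawn is `C[Si](C)(C)[CH:1]=[N+:3]=[N-:7].C/[CH:4]=[CH:6]/C=O>>C[Si](C)(C)[C@@H:1]1[N:3]=[N:7][C@@H:6](C=O)[C@@H:4]1C`. As drawn, from left to right, this step is a 1,3-dipolar cycloaddition of a diazo compound to an alkene.

Take the diazo compound, trimethylsilyldiazomethane, from the left. C1 is its carbon end, and it carries one hydrogen and the silicon, which in turn holds three methyl groups. C1 is joined by a double bond to N3, and N3 by a double bond to the terminal nitrogen N7. N3 is drawn with a formal plus charge and N7 with a formal minus charge, and the molecule as a whole is neutral. The partner is crotonaldehyde, drawn with its double bond trans. That double bond lies between C4 and C6. C4 carries one hydrogen and the methyl group. C6 carries one hydrogen and the aldehyde carbon, so the carbon-oxygen double bond stands one atom away from C6.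

Two bonds form. C1-C4 is a new bond, joining the diazo carbon to the alkene carbon with the methyl group. N7-C6 is the other new bond, joining the terminal nitrogen to the alkene carbon with the aldehyde group. C1-N3 drops to a single bond, and C4-C6 drops to a single bond.

The product is a ring of five atoms, C1, N3, N7, C6 and C4, with a nitrogen-nitrogen double bond in it and no formal charges. C1 now bears the silyl group and a hydrogen, C4 the methyl group and a hydrogen, C6 the aldehyde group and a hydrogen, and all three are drawn as stereocentres.

Counted from the separated molecules; in this class two molecules meet at the saddle point; all at B3LYP-D3(BJ)/def2-SVP in the gas phase, the geometries and harmonic frequencies too. Added here is the change in zero-point energy, the energy that a molecule's vibrations keep even at absolute zero. This reaction's barrier: 10.9 kcal/mol in electronic energy, 12.4 kcal/mol with zero-point energy; the correction is +1.5 kcal/mol. Four in five of 641 counted reactions of the class show a correction from +1.2 kcal/mol to +2.0 kcal/mol, median +1.6 kcal/mol. A margin of 0.4 kcal/mol around the electronic barrier plus 1.6 kcal/mol took in at least four in five of these reactions: keep it for a further reaction. Here: 12.5 kcal/mol by the sum, 12.4 kcal/mol by the calculation: 0.1 kcal/mol apart, inside the margin.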